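`[CH:1]#[N+:2][NH-:6].c1coc([C:4]#[CH:7])n1>>c1coc(-[c:4]2[cH:1][n:2][nH:6][cH:7]2)n1`

`[CH:1]#[N+:2][NH-:6].CC(=O)c1ccc([C:4]#[CH:7])cc1>>CC(=O)c1ccc(-[c:4]2[cH:1][n:2][nH:6][cH:7]2)cc1`

Read from left to right, both reactions drawn here are of one class: each is a 1,3-dipolar cycloaddition of a nitrile imine to an alkyne.

One change separates the two drawings: the group on C4 is oxazol-2-yl in the oxazol-2-yl member and 4-acetylphenyl in the 4-acetylphenyl member. Everything else is shared. The nitrile imine is the same molecule in both: C1 carries one hydrogen and a triple bond to N2, N2 has the formal plus charge, and N6, bonded to N2, carries one hydrogen and the formal minus charge. Each alkyne is terminal: C7 carries a hydrogen, C4 carries the group, and C4-C7 is the triple bond. Two bonds form in both reactions, C1-C4 and N6-C7, and these close a five-membered ring of C1, N2, N6, C7 and C4. No bond breaks outright; C1-N2 and C4-C7 stay in the ring as bonds that are no longer triple. The group sits directly on C4, an atom that gains a bond. The oxazole ring is a five-membered ring with one oxygen and one nitrogen, attached through the carbon between them. The phenyl ring is attached at one end and bears the acetyl group at the opposite end. The products are pyrazoles, with N6 keeping its hydrogen and the group still on C4.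

Two barriers that lie 1.0 kcal/mol or less apart count as too close to call; one set of geometries, from B3LYP-D3(BJ)/def2-SVP, serves both levels; both members' barriers are counted from the separated molecules; all barriers here are electronic energies in the gas phase.

At B3LYP-D3(BJ)/def2-SVP the calculation gives 2.4 kcal/mol for the oxazol-2-yl member and 6.8 kcal/mol for the 4-acetylphenyl member: the oxazol-2-yl member has the lower barrier, by 4.4 kcal/mol.

The oxazol-2-yl member comes to a barrier of 4.7 kcal/mol at B3LYP-D3(BJ)/def2-TZVP, the 4-acetylphenyl member to one of 8.7 kcal/mol; between the two lies a gap of 4.0 kcal/mol, the oxazol-2-yl member being the lower.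

From B3LYP-D3(BJ)/def2-SVP to B3LYP-D3(BJ)/def2-TZVP the oxazol-2-yl member's barrier moves by +2.3 kcal/mol and the 4-acetylphenyl member's by +1.9 kcal/mol; the gap between the two, counted as the 4-acetylphenyl member's barrier less the oxazol-2-yl member's, changes from +4.4 kcal/mol to +4.0 kcal/mol, by 0.4 kcal/mol.

With 59 pairs of 82 reactions of this class counted, a barrier's move has a median size of 2.3 kcal/mol, a gap's move one of 0.3 kcal/mol, and eight of ten gaps move by no more than 0.6 kcal/mol; of the 28 pairs whose gap is called at B3LYP-D3(BJ)/def2-SVP, the order at B3LYP-D3(BJ)/def2-TZVP is the same in 22, the reverse in none and too close to call in 6; this pair is one of those counted.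

With a further pair of the class in view, take the gap at B3LYP-D3(BJ)/def2-SVP as the estimate of the gap at B3LYP-D3(BJ)/def2-TZVP, usually to within 0.6 kcal/mol; the barriers themselves move at least twice as far: 2.3 kcal/mol in the median against 0.3 kcal/mol; the 0.6 kcal/mol comes from the spread of the gaps' moves and says nothing of the error of either level.

With 0.4 kcal/mol, the move of this pair's gap lies within the allowance of 0.6 kcal/mol; the order of the two holds, with the oxazol-2-yl member the lower at B3LYP-D3(BJ)/def2-SVP as at B3LYP-D3(BJ)/def2-TZVP.

How often such an estimate holds was counted on some computed cases of the class; for further cases it may hold less often.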